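Student: How high is the barrier for `C=[CH:6][C:3](O)([OH:8])[CH:7](C)C>>C=[CH:6][C:7](C)(C)[C:3](O)=[O:8].[H][H]`, and what does its transition state look like?

Tutor: The forecaster thought of one concerted rearrangement on seeing these structures. The forecaster pictured a compact transition state with C6 bridging C3 and C7 and with H7 and H8 linking C7 and O8.

Before we follow that reasoning, walk through the drawing atom by atom. C3 carries two hydroxyl groups and the vinyl group. Its neighbour C7 carries two methyl groups and H7. On the product side the vinyl group sits on C7, C3 is a carboxyl carbon, and H8 and H7 have left as dihydrogen. So C7-C6 and H8-H7 form, C7-H7, C3-C6 and O8-H8 break, and C3-O8 rises to a double bond.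

Now back to the forecaster, who had only this drawing to reason from. It reasoned that a five-centre loss of hydrogen alone would be costly because H8-H7 would form poorly aligned with C7-H7 and O8-H8. It expected a shift of the vinyl group onto a carbon losing its hydrogen to add further cost. The forecaster thought the vinyl group a fair migrating group because its pi system could bridge the two carbons. It expected the two methyl groups on C7 to help somewhat by stabilising positive charge there. It expected the hydroxyl oxygen that stays on C3 to stabilise the incipient carbonyl. The forecaster concluded that the barrier should fall in the range of thermal unimolecular dihydrogen losses.

For the geometry, it expected C6 to sit roughly midway between C3 and C7, with C7-C6 still long. The forecaster expected O8-H8 to be stretched yet unbroken, and it reasoned that H8-H7 would be only partly formed. The forecaster reasoned that so many bonds changing at once should put the transition state roughly midway along the path.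

Now we turn to the calculation. What follows is electronic energy at ωB97M-V/def2-TZVP on geometries from B3LYP-D3(BJ)/def2-SVP in the gas phase wherever nothing else is named, with each barrier counted from the minimum at the reactant end of the path.

How high is the climb, then? On the geometries optimised at B3LYP-D3(BJ)/def2-SVP, the saddle point's and those of the minima on both sides, the barrier in electronic energy above the minimum at the reactant end of the path in the gas phase comes to 89.6 kcal/mol at B3LYP-D3(BJ)/def2-SVP, 97.6 kcal/mol at M06-2X/def2-TZVP and 94.9 kcal/mol at ωB97M-V/def2-TZVP. The blind forecast of 85.0 kcal/mol for the barrier in electronic energy above the minimum at the reactant end of the path at ωB97M-V/def2-TZVP//B3LYP-D3(BJ)/def2-SVP in the gas phase lies 9.9 kcal/mol under the calculated value. The step as a whole comes with a 10.4 kcal/mol reaction energy in electronic energy between the minima at the two ends of the path at ωB97M-V/def2-TZVP//B3LYP-D3(BJ)/def2-SVP in the gas phase.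

Next, the lengths, beginning with the bond that joins the vinyl group to C7. The new bond ends as C7-C6 measuring 1.52 Å at the product end of the path. On the way there the structure has C7-C6 measuring 2.22 Å at the transition state. The forecast of 2.15 Å for C7-C6 is 0.07 Å shorter than the calculated value and counts as a hit.

Over at the hydroxyl group, the path opens with O8-H8 measuring 0.97 Å at the reactant end of the path. Next comes O8-H8 measuring 1.65 Å at the transition state. The forecast of 1.25 Å for O8-H8 is 0.40 Å shorter than the calculated value.

Three bonds remain to be looked at. The bond from C3 to the vinyl carbon opens with C3-C6 measuring 1.51 Å at the reactant end of the path and then has C3-C6 measuring 1.62 Å at the transition state. So C6 sits nearer to C3 than to C7 there, rather than roughly midway as the forecaster expected. The hydrogen on C7 starts from C7-H7 measuring 1.11 Å at the reactant end of the path and then shows C7-H7 measuring 2.08 Å at the transition state. The two departing hydrogens come to H8-H7 measuring 0.84 Å, and the dihydrogen that leaves has H8-H7 measuring 0.76 Å at the product end of the path.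

What do bond orders and charges add to these distances? Bond orders are Wiberg bond orders in the IAO basis and charges are IAO charges, at B3LYP-D3(BJ)/def2-SVP. For the hydrogen leaving C7, the charge goes from 0.11 e on H7 at the reactant end of the path to -0.10 e on H7 at the transition state. For the hydroxyl hydrogen, the pair is 0.34 e on H8 at the reactant end of the path and 0.09 e on H8 at the transition state.

Among the bonds themselves, the bond order of H8-H7 at the transition state, 0.76, is larger than that of C7-C6, 0.21. Likewise, the bond order of C7-H7 at the transition state, 0.13, is smaller than that of C3-C6, 0.75. The carbonyl in the making shows a bond order of 1.26 for C3-O8 at the transition state.

How far has each bond come on its way? H8-H7 has covered 77% of the way to its product bond order, and O8-H8 has covered 81% of the way to its product bond order. C7-H7 has covered 86% of the way to its product bond order. On the carbon side, C7-C6 has covered 21% of the way to its product bond order, and C3-C6 has covered 24% of the way to its product bond order. Along the path C3-C6 lags behind C7-H7, and along the path O8-H8 and H8-H7 change together. Across the step, the several forming and breaking bonds have made 58% of their change in bond order on average at the transition state. The blind forecast that the transition state would be central holds: the saddle point is central.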